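Start with what sits on the reacting atoms in the step as drawn: `C[C:5]([O:9][CH2:1][CH:6]=[CH2:3])=[S:4]>>C[C:5](=[O:9])[S:4][CH2:3][CH:6]=[CH2:1]`. C5 carries a methyl group, S4 by a double bond and O9 by a single bond. O9 also carries the allyl chain: its methylene end C1 is bonded to O9, then comes C6, and C6 is joined to the terminal carbon C3 by a double bond.

The step drawn here, read from left to right, is a concerted [3,3] rearrangement of an O-allylic thiono compound to the S-allylic thiolo compound.

Which bonds change? S4-C3 forms and O9-C1 breaks. You can also see that C5-O9 rises to a double bond and S4-C5 drops to a single bond, while C1-C6 rises to a double bond and C6-C3 drops to a single bond.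

What would you expect from these structures? The forecaster reasoned that a carbon-oxygen double bond would be far stronger than a carbon-sulfur double bond. It reasoned that the single bonds would lose less in the exchange. The step should then be strongly exothermic.

And the barrier? The forecaster reasoned that polarizable sulfur would form its new bond to C3 readily. It thought the carbon-sulfur double bond would weaken the oxygen-allyl bond. It expected the barrier to be eased on both counts.

How high is the climb, then? What follows is electronic energy at ωB97M-V/def2-TZVP on geometries from B3LYP-D3(BJ)/def2-SVP in the gas phase wherever nothing else is named, with each barrier counted from the reactant at its lowest located minimum. The calculation gives a barrier of 34.8 kcal/mol in electronic energy above the reactant at its lowest located minimum at ωB97M-V/def2-TZVP//B3LYP-D3(BJ)/def2-SVP in the gas phase. The blind forecast of 24.0 kcal/mol for the barrier in electronic energy above the reactant at its lowest located minimum at ωB97M-V/def2-TZVP//B3LYP-D3(BJ)/def2-SVP in the gas phase was 10.8 kcal/mol too low.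

Now take the kinds of energy one at a time. Step to zero-point energy and you reach a barrier of 33.1 kcal/mol in electronic energy with zero-point energy above the reactant at its lowest located minimum at ωB97M-V/def2-TZVP//B3LYP-D3(BJ)/def2-SVP in the gas phase. Enthalpy brings a barrier of 32.9 kcal/mol in enthalpy above the reactant at its lowest located minimum at ωB97M-V/def2-TZVP//B3LYP-D3(BJ)/def2-SVP in the gas phase. Free energy brings a barrier of 33.6 kcal/mol in free energy (harmonic, 1 atm) above the reactant at its lowest located minimum at ωB97M-V/def2-TZVP//B3LYP-D3(BJ)/def2-SVP in the gas phase. Treat the low modes by Grimme's scheme and you have a barrier of 33.5 kcal/mol in free energy (low modes after Grimme, 1 atm) above the reactant at its lowest located minimum at ωB97M-V/def2-TZVP//B3LYP-D3(BJ)/def2-SVP in the gas phase.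

What is a standard state? It is the reference concentration at which every species is taken to stand when a free energy is quoted for a dissolved system. Change the standard state and you read a barrier of 33.6 kcal/mol in free energy (harmonic, 1 M) above the reactant at its lowest located minimum at ωB97M-V/def2-TZVP//B3LYP-D3(BJ)/def2-SVP in the gas phase. With Grimme's low modes you have a barrier of 33.5 kcal/mol in free energy (low modes after Grimme, 1 M) above the reactant at its lowest located minimum at ωB97M-V/def2-TZVP//B3LYP-D3(BJ)/def2-SVP in the gas phase.

From where do you count? The minimum at the reactant end of the path is a starting point of its own, and from it you get a barrier of 34.8 kcal/mol in electronic energy above the minimum at the reactant end of the path at ωB97M-V/def2-TZVP//B3LYP-D3(BJ)/def2-SVP in the gas phase.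

Where does the step lead? The blind forecast of -17.0 kcal/mol for the reaction energy in electronic energy between the separate, relaxed molecules of the two sides at ωB97M-V/def2-TZVP//B3LYP-D3(BJ)/def2-SVP in the gas phase was 3.7 kcal/mol too low. The step ends with a reaction energy in electronic energy between the minima at the two ends of the path at ωB97M-V/def2-TZVP//B3LYP-D3(BJ)/def2-SVP in the gas phase that comes to -13.3 kcal/mol. Next comes a reaction energy in electronic energy between the separate, relaxed molecules of the two sides at ωB97M-V/def2-TZVP//B3LYP-D3(BJ)/def2-SVP in the gas phase that comes to -13.3 kcal/mol. Beside it stands a reaction energy in electronic energy between the minima at the two ends of the path at B3LYP-D3(BJ)/def2-SVP in the gas phase that comes to -12.1 kcal/mol.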